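Question: how does the methoxy group of `C=[C:1]([O:6]C)/[C:8](O)=[CH:3]\N` travel from C1 to C3 to give `C=C=C(O)[C@H](N)OC`, where on the path does the transition state lie, and how high is the barrier?

Start with what the drawn structures show. C1 carries a terminal methylene group and the methoxy oxygen O6. Its neighbour C8 carries a hydroxy group and is drawn with a double bond to C3. C3 carries one hydrogen and an amino group. In the product O6 sits on C3, which is now a saturated carbon bearing both nitrogen and oxygen, while C1 stands in the middle of a cumulated pair of double bonds. The labelled reaction is `C=[C:1]([O:6]C)/[C:8](O)=[CH:3]\N>>C=[C:1]=[C:8](O)[C@H:3](N)[O:6]C`. The C3-O6 bond forms and the C1-O6 bond breaks. C8-C3 drops to a single bond and C8-C1 rises to a double bond. C1, C8, C3 and O6 are the reacting atoms, and at the transition state they form a ring of four atoms.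

What would one expect from these structures alone? The forecaster reasoned that a symmetric shift of an oxygen substituent should be electronically disfavoured, so that the substituents should push the path toward an ion-pair-like route. It reasoned that positive charge growing on C1 would be passed through C8 to C3, where the nitrogen lone pair would stabilise it. The departing oxygen was expected to stay close through electrostatics and to swing over to C3. The forecaster concluded that C1-O6 would change before C3-O6. The forecaster pictured a stretched, charge-separated region and then a fast collapse to the new bond, which it thought of as two stages through one transition state. The oxygen should then stand about equally distant from the two carbons at the top, so the forecaster judged that the transition state would be central. With no solvent to support separated charges the barrier was expected to be high, though the forecaster thought that the amino group would keep it below that of an unassisted shift.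

Now the path itself, from the reactant end onward. Two conventions apply: unless something else is named, an energy here is an electronic energy at B3LYP-D3(BJ)/def2-SVP in the gas phase, and a barrier is counted from the minimum at the reactant end of the path, and bond orders are Wiberg bond orders in the IAO basis.

On the way up, look at the two distances from O6 to its old and new carbon partners: 27% into the stretch of the path in which the bonds change, the electronic energy at B3LYP-D3(BJ)/def2-SVP in the gas phase stands at 64.7 kcal/mol above the minimum at the reactant end of the path; C3-O6 is 2.14 Å long (bond order 0.17), C1-O6 is 1.61 Å long (0.77).

Where is the top? The computed profile shows that the transition state comes at 44% of the stretch of the path in which the bonds change. Regarding that position, the blind forecast that the transition state would be central holds: judged by how far the bond changes have come, the transition state is central.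

The height of this point is a barrier in electronic energy above the minimum at the reactant end of the path at B3LYP-D3(BJ)/def2-SVP in the gas phase that comes to 73.4 kcal/mol. A single-point energy on the same geometry yields a barrier in electronic energy above the minimum at the reactant end of the path at ωB97M-V/def2-TZVP//B3LYP-D3(BJ)/def2-SVP in the gas phase that comes to 75.5 kcal/mol. As for the size of the barrier, the blind forecast of 34.0 kcal/mol for the barrier in electronic energy above the minimum at the reactant end of the path at B3LYP-D3(BJ)/def2-SVP in the gas phase lies 39.4 kcal/mol under the calculated value.

Beyond the top, look again at the same two oxygen contacts: 74% into the stretch of the path in which the bonds change, the electronic energy at B3LYP-D3(BJ)/def2-SVP in the gas phase stands at 56.6 kcal/mol above the minimum at the reactant end of the path; C3-O6 is 1.73 Å long (bond order 0.67), C1-O6 is 2.09 Å long (0.13).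

How do the two bond changes relate along the way? In the calculation C1-O6 is half changed at 42% of the stretch of the path in which the bonds change, and C3-O6 is half changed at 53% of that stretch. On the sequence: the blind forecast that C1-O6 would change before C3-O6 along the path has the numbers leaning in its favour: they put C1-O6 ahead, though not by enough on every measure for a firm call.

The forecast that the path would run in two stages does not hold: the path has a single stage.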